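Let us put the two structures side by side and read them. The reactant is `OC[C@H]1CCO1`, and with labels it is `C1C[C@H:6]([CH2:1][OH:9])O1`. There is a four-membered cyclic ether, and C6 is the ring carbon next to the ring oxygen. C6 carries the hydrogen H6 and, outside the ring, the methylene carbon C1. C1 in turn carries the hydroxyl oxygen O9. The product is `C1C[C@@:6]([OH:9])([CH3:1])O1`: the same ether ring is still there, C6 now bears the hydroxyl group, and C1 has become a methyl group.

What has to happen between the two drawings? H6 and O9 trade places across the bond that joins C6 and C1. On one side C6-H6 breaks and C1-H6 forms. On the other side O9-C1 breaks and O9-C6 forms. Two bonds break and two bonds form, all in the same step, and the ether ring itself is untouched in the drawings. At the saddle point the reacting atoms C1, C6, H6 and O9 make a ring of four atoms.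

Now we need energies, and we need to say what kind. The geometries come from one optimisation, and what follows is electronic energy at B3LYP-D3(BJ)/def2-SVP in the gas phase wherever nothing else is named, with each barrier counted from the minimum at the reactant end of the path. The other levels are single points on those geometries: the saddle point's and those of the minima on both sides.

The questions for the whiteboard are these. How high is the climb to this four-atom exchange? What happens to that number when the dispersion term is left off? What happens when we go to another level with another basis set?

We take the shifts before the barriers. For the level that lacks the dispersion term, in electronic energy in the gas phase, the change from B3LYP-D3(BJ)/def2-SVP to B3LYP/def2-SVP//B3LYP-D3(BJ)/def2-SVP moves the barrier, counted from the minimum at the reactant end of the path, by 0.2 kcal/mol, which counts as about the same. For the remaining level, in electronic energy in the gas phase, the change from B3LYP-D3(BJ)/def2-SVP to ωB97M-V/def2-TZVP//B3LYP-D3(BJ)/def2-SVP moves the barrier, counted from the minimum at the reactant end of the path, by 0.3 kcal/mol, which counts as about the same.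

Then the barriers themselves, in the same order of levels. For this swap of H6 and O9, on the geometries optimised at B3LYP-D3(BJ)/def2-SVP, the saddle point's and those of the minima on both sides, the barrier in electronic energy above the minimum at the reactant end of the path in the gas phase comes to 99.1 kcal/mol at B3LYP-D3(BJ)/def2-SVP, 99.3 kcal/mol at B3LYP/def2-SVP and 98.8 kcal/mol at ωB97M-V/def2-TZVP.

That leaves the two ends of the path. How do `OC[C@H]1CCO1` and `C[C@]1(O)CCO1` stand to each other in energy? At the geometry's own level we find a -10.7 kcal/mol reaction energy in electronic energy between the minima at the two ends of the path at B3LYP-D3(BJ)/def2-SVP in the gas phase. The second level yields a -10.8 kcal/mol reaction energy in electronic energy between the minima at the two ends of the path at B3LYP/def2-SVP//B3LYP-D3(BJ)/def2-SVP in the gas phase. The third comes out with a -11.3 kcal/mol reaction energy in electronic energy between the minima at the two ends of the path at ωB97M-V/def2-TZVP//B3LYP-D3(BJ)/def2-SVP in the gas phase.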